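Which of the two new bonds between the substrate and the cyclopentadiene is shorter at the transition state, and how high does the barrier lie?

The step as drawn is `[CH:7](=[CH:5]\C(c1ccc2ccccc2c1O)=O)/c1c2ccccc2sc1.[CH:1]1C[CH:2]=[CH:4][CH:8]=1>>c12ccc(C([C@@H:5]3[C@@H:2]4C[C@H:1]([C@H:7]3c3csc5c3cccc5)[CH:8]=[CH:4]4)=O)c(O)c1cccc2`.

Read left to right, the step is a Diels-Alder reaction.

Reading the drawing, C7-C1 forms and C5-C2 forms. C5-C7 turns into a single bond. In the cyclopentadiene, C1-C8 becomes single, C4-C2 becomes single, and C8-C4 becomes a double bond. C5 carries the carbonyl group, which links it to the hydroxynaphthyl ring, and C7 carries the benzothiophene ring. C1 and C2 are both bonded to the methylene carbon of the cyclopentadiene, and in the product that carbon bridges them.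

The two alkene carbons thus carry different groups. Are the two new bonds equally long at the transition state, and how far has each bond changed there? Energies and geometries stem from a neural network potential, OrbMol v2. The potential imitates ωB97M-V/def2-TZVPD. Geometries and energies both include a correction from a small network taught on related steps at the potential's target DFT level.

C7-C1 at the saddle, 2.16 Å, is shorter than C5-C2, 2.25 Å.

Wiberg bond orders and charges were computed with GFN2-xTB.

The two new bonds show a bond order of 0.34 for C7-C1 at the transition state and a bond order of 0.28 for C5-C2. The alkene of the substrate has a bond order of 1.40 for C5-C7. Within the cyclopentadiene the calculation gives a bond order of 1.44 for C1-C8, a bond order of 1.41 for C8-C4 and a bond order of 1.47 for C4-C2.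

Which way does charge move between the two partners? The cyclopentadiene has given up electron density at the saddle point, and the substrate has taken up electron density at the saddle point.

Now the energy, beginning with the height of the step.

The zero is the isolated molecules, in gas-phase electronic energy.

The step has an activation barrier of 10.4 kcal/mol. The barrier rests on one initial conformer.

And where does it finish? The two sides of the equation differ by a -28.1 kcal/mol reaction energy between the separate, relaxed molecules of both sides. The carbonyl group on the alkene lies away from the diene (exo), and the other approach is not told here.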